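`CC(=O)OC[C:8]1=[CH:9][C@H:3](C)[S:6](=O)(=O)[CH2:4]1>>CC(=O)OC[C:8](/[CH:9]=[CH:3]/C)=[CH2:4].O=[S:6]=O`

`C[C@@H:3]1[CH:9]=[C:8](c2ncco2)[CH2:4][S:6]1(=O)=O>>C/[CH:3]=[CH:9]/[C:8](c1ncco1)=[CH2:4].O=[S:6]=O`

Read from left to right, both reactions drawn here are of one class: each is a cheletropic loss of sulfur dioxide from a 3-sulfolene to a diene.

One group is all that separates the two structures: the substituent on C8. In the acetoxymethyl member it is a methylene carrying an acetate ester, joined to C8 through that methylene carbon; in the oxazol-2-yl member it is an oxazole ring, joined to C8 through the ring carbon between nitrogen and oxygen. Each starting material is a five-membered ring of one sulfur and four carbons. Going round it, S6 carries two oxygens and is bonded to C3 and C4; C3 carries a methyl group and a hydrogen; C9 carries one hydrogen and is double-bonded to C8; C4 is a methylene. In both members C3-S6 and C4-S6 break, and no new bond to a further atom forms. C9-C8 drops to a single bond, C3-C9 rises to a double bond, and C8-C4 rises to a double bond. The changed group stands on C8, next to C4, one of the two carbons that lose their bond to sulfur. The products are sulfur dioxide, made of S6 and its two oxygens, and an open-chain diene that keeps the group on C8, with a terminal methylene at C4 and a trans double bond between C9 and the methyl-bearing C3.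

A barrier means, for both members, the height above the reactant at its lowest located minimum; the energies in both media rest on the geometries optimised in the gas phase; every barrier below is an electronic energy at B3LYP-D3(BJ)/def2-SVP; no lower barrier is named where the two lie within 1.0 kcal/mol.

In the gas phase the calculation gives 16.2 kcal/mol for the acetoxymethyl member and 19.3 kcal/mol for the oxazol-2-yl member; between the two lies a gap of 3.1 kcal/mol, the acetoxymethyl member being the lower.

For the acetoxymethyl member the barrier in a conductor-like polarizable continuum model of acetonitrile is 18.6 kcal/mol, for the oxazol-2-yl member it is 19.6 kcal/mol, a gap of 1.0 kcal/mol: too close to call.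

With the change of medium the acetoxymethyl member's barrier moves by +2.4 kcal/mol and the oxazol-2-yl member's by +0.3 kcal/mol; the oxazol-2-yl member's barrier less the acetoxymethyl member's makes a gap of +3.1 kcal/mol before the change and of +1.0 kcal/mol after, a move of 2.1 kcal/mol.

Across 397 counted pairs of 293 reactions in this class, the median size of a barrier's move is 0.9 kcal/mol, that of a gap's move 0.7 kcal/mol; 1.5 kcal/mol or less holds for eight of ten gaps; the order that is called in the gas phase, in 225 pairs, stands in the conductor-like model of acetonitrile in 173, is turned round in 1 and is too close to call in 51; the count holds this pair too.

Should a further pair of this class come up, the estimate of the gap in the conductor-like model of acetonitrile is the gap in the gas phase, to within 1.5 kcal/mol in eight cases of ten; a single barrier moves further, though by less than twice as much: 0.9 kcal/mol in the median against 0.7 kcal/mol; these numbers leave aside how near the continuum model comes to the truth.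

The gap of this pair moves by 2.1 kcal/mol, which lies beyond the 1.5 kcal/mol of eight in ten; and the order that is called in the gas phase cannot be called in the conductor-like model of acetonitrile.

How often such an estimate holds was counted on some computed cases of the class; for further cases it may hold less often.

Outside that comparison, on the same geometries, the more reliable ωB97M-V/def2-TZVP gives gas-phase barriers of 30.7 kcal/mol for the acetoxymethyl member and 32.9 kcal/mol for the oxazol-2-yl member.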